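`CC(C)[B:4](C)[CH2:7][C:2]#[N:3]`

What does exchanging the isopropyl group on B4 for a (trimethylsilyl)methyl group do to the barrier of this step, and what does it do to the transition state?

The isopropyl member is drawn as `CC(C)[B:4](C)[CH2:7][C:2]#[N:3]>>CC(C)[B:4](C)[N:3]=[C:2]=[CH2:7]`, and the other member starts from `C[Si](C)(C)C[B:4](C)[CH2:7][C:2]#[N:3]`. In both, B4 carries a methyl group, the varied group and the methylene carbon C7. C7 is joined to the nitrile carbon C2, and C2 is triple-bonded to N3. The new bond B4-N3 forms and B4-C7 breaks, and C7-C2 rises to a double bond while C2-N3 drops to a double bond. The varied group therefore stands directly on the atom that gains one bond and loses another. In the isopropyl member a branched carbon is bound to B4. In the (trimethylsilyl)methyl member a methylene carbon is bound to B4, and silicon sits on that carbon.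

The forecaster reasoned that the carbon-silicon bond should donate into the empty p orbital of boron better than alkyl bonds do. The forecaster argued that this donation would stabilise the trigonal reactant more than the transition state, and it reasoned that the (trimethylsilyl)methyl member should therefore have a slightly higher barrier. The forecaster thought that the branched isopropyl group would give some of that advantage back in the tightened transition state. The forecaster concluded that the two effects would partly cancel and that the two barriers would come out about the same.

The level is ωB97M-V/def2-TZVP//B3LYP-D3(BJ)/def2-SVP in the gas phase, the energies are given in electronic energy and a barrier is counted from the reactant at its lowest located minimum, unless something else is named. On the size of the gap, the blind forecast of 0.6 kcal/mol for the gap between the two barriers in electronic energy above the reactant at its lowest located minimum at ωB97M-V/def2-TZVP//B3LYP-D3(BJ)/def2-SVP in the gas phase came out 3.1 kcal/mol too small. For the two members side by side, the blind forecast that the two barriers would come out about the same does not hold: the barrier in electronic energy above the reactant at its lowest located minimum at ωB97M-V/def2-TZVP//B3LYP-D3(BJ)/def2-SVP in the gas phase for the (trimethylsilyl)methyl member, 31.1 kcal/mol, is higher than that for the isopropyl member, 27.4 kcal/mol. Going from one member to the other, the barrier in electronic energy above the reactant at its lowest located minimum at ωB97M-V/def2-TZVP//B3LYP-D3(BJ)/def2-SVP in the gas phase of the (trimethylsilyl)methyl member lies 3.7 kcal/mol above that of the isopropyl member.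

Next come the two transition states. The charges are IAO charges and the bond orders are of Wiberg's kind, in the IAO basis, at B3LYP-D3(BJ)/def2-SVP. The changed group sits on B4, and the bonds to ask about are B4-N3 and B4-C7, with the charges on the reacting atoms beside them. The two members are about the same in the mean share of their change in bond order that the two forming and breaking bonds have made, the charge on B4, the charge on C7, the charge on N3 and the synchronicity, all at the transition state. Along the path, the transition state is central in both members.

The end of the step comes next: the reaction energy in electronic energy between the reactant and the product, each at its lowest located minimum at ωB97M-V/def2-TZVP//B3LYP-D3(BJ)/def2-SVP in the gas phase for the isopropyl member, 1.1 kcal/mol, is lower than that for the (trimethylsilyl)methyl member, 2.2 kcal/mol. With the energies taken at the method of the geometries, the barrier in electronic energy above the reactant at its lowest located minimum at B3LYP-D3(BJ)/def2-SVP in the gas phase for the isopropyl member, 27.2 kcal/mol, is lower than that for the (trimethylsilyl)methyl member, 31.5 kcal/mol.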